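In `CC(=O)c1ccc(/[N:9]=[CH:7]/[C:2](C(F)(F)F)=[N+:4]=[N-:1])cc1>>CC(=O)c1ccc(-[n:9]2[cH:7][c:2](C(F)(F)F)[n:4][n:1]2)cc1`, a phenyl ring sits on N9 and carries an acetyl group para to that nitrogen. Next to N9 stands C7, which bears one hydrogen, and next to C7 stands C2, which bears the trifluoromethyl group.

The step drawn here, read from left to right, is a ring closure of an alpha-diazoimine to a 1,2,3-triazole.

How are the atoms of the open chain joined in the reactant? N9 is double-bonded to C7, and C7 is singly bonded to C2. C2 is double-bonded to N4, which is double-bonded in turn to N1. N4 carries a formal positive charge and N1 a formal negative charge. N1 is the terminal nitrogen of the diazo unit, and it has no bond to N9 in the open chain.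

Which bond is new? N9-N1 forms, and it joins the imine nitrogen to the terminal nitrogen of the diazo unit.

What becomes of the bonds along the chain? In the same step N9-C7 and C2-N4 drop to single bonds and C7-C2 rises to a double bond.

What does the product contain? It holds a new five-membered ring of three nitrogens and two carbons. Within that ring N9 bears the aryl group, C7 a hydrogen and C2 the trifluoromethyl group, while N4 and N1 are formally neutral.

The two barriers are taken from the minimum at the reactant end of the path; one level serves throughout, B3LYP-D3(BJ)/def2-SVP in the gas phase, for geometries and harmonic frequencies too; in this class one molecule passes through the saddle point. The zero-point energy is the vibrational energy left at absolute zero; the saddle point's share less the starting point's is added to the electronic barrier. This step's barrier is 6.0 kcal/mol in electronic energy and 5.7 kcal/mol with zero-point energy: a correction of -0.3 kcal/mol. -0.2 kcal/mol is the median correction over 39 of the class's steps, and -0.3 kcal/mol to -0.1 kcal/mol holds four in five of them; the step told here lies at the lower end of that range. On a further step of the class take 0.2 kcal/mol off the electronic barrier and keep a margin of 0.1 kcal/mol: that held in at least four of five counted steps. Applied here the rule yields 5.8 kcal/mol, the calculation 5.7 kcal/mol; that leaves 0.1 kcal/mol, which is inside the margin.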